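Student: Which bonds change when this sulfoxide splits into two molecules, and how high is the barrier for that step?

Tutor: Start with what sits on the reacting atoms of `C[S@:8](=[O:7])[C:2](C)(C)[CH3:5]`. The sulfur, S8, carries three things as drawn: a methyl group, a double bond to the oxygen O7, and the quaternary carbon C2. S8 is also drawn as a stereocentre. C2 belongs to a tert-butyl group and bears three carbon groups besides S8. Two of them are plain methyl groups that take no part in the change. The third is the methyl group built on C5, and H5 is one of the three hydrogens on C5. Read along the chain of bonds, O7 is joined to S8, S8 to C2, C2 to C5, and C5 to H5. The molecule is neutral, and no formal charge is drawn on any atom.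

The whole step reads `C[S@:8](=[O:7])[C:2](C)(C)[CH3:5]>>C[S:8][OH:7].C[C:2](C)=[CH2:5]`.

The step drawn here, read from left to right, is a sulfoxide syn elimination.

Five bonds change between the two sides. H5-O7 forms, and this is the one new single bond. H5-C5 breaks, leaving C5 with two hydrogens. C2-S8 breaks, and this separates the carbon skeleton from the sulfur. C5-C2 rises to a double bond, and S8-O7 drops to a single bond. The methyl group on S8 and the two methyl groups on C2 keep all their bonds.

Two neutral molecules stand on the right. In the sulfenic acid `C[S:8][OH:7]`, S8 now bears its methyl group and O7, and O7 bears the former H5. In the alkene `[CH2:5]=[C:2](C)C`, C2 bears its two methyl groups and the double bond to C5, which is a methylene end.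

Counted from the reactant at its lowest located minimum; in this class one molecule passes through the saddle point; all at B3LYP-D3(BJ)/def2-SVP in the gas phase, the geometries and harmonic frequencies too.

Vibrations keep half a quantum each even at absolute zero: the zero-point energy; its change on the way to the saddle point goes into the barrier.

This reaction's barrier: 22.4 kcal/mol in electronic energy, 18.7 kcal/mol with zero-point energy; the correction is -3.7 kcal/mol.

Four in five of 66 counted reactions of the class show a correction from -4.3 kcal/mol to -3.6 kcal/mol, median -4.0 kcal/mol.

For a further reaction of the class: its electronic barrier less 4.0 kcal/mol, margin 0.4 kcal/mol: enough in at least four of five counted reactions.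

Here: 22.4 kcal/mol less 4.0 kcal/mol leaves 18.4 kcal/mol, against 18.7 kcal/mol computed: 0.3 kcal/mol apart, inside the margin. On the same geometries the more reliable ωB97M-V/def2-TZVP gives this step an electronic barrier of 35.1 kcal/mol.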